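What barrier does this ring closure have at two levels of theory, where does it stand among steps of its kind, and what is to be allowed for on a next one? In `O[C:5]1=[CH:8]CN[CH:6]=[N:2]1>>O[C:5]1=[N:2][CH:6]2NC[CH:8]21`, the reactant carries a hydroxy group on C5 and one hydrogen on each of C8 and C6, and C6 is also bonded to a ring nitrogen bearing a hydrogen. The bonds that change in this step: a carbon-carbon bond forms, a carbon-nitrogen single bond becomes a double bond, a carbon-carbon double bond becomes a single bond and a carbon-nitrogen double bond becomes a single bond; the members of its class, steps that start from one molecule, drawn from a public data set and recomputed here, share this pattern. Membership goes by the changing bonds and by which of them share an atom, not by what else the molecule bears; the largest member has 10 non-hydrogen atoms. The reactant is a six-membered ring that runs C5, C8, a methylene carbon, the nitrogen bearing hydrogen, C6, N2 and back to C5, with double bonds at C5-C8 and C6-N2. These two double bonds flank the single bond C5-N2, so C8, C5, N2 and C6 make a conjugated chain inside the ring, and its ends C8 and C6 are also linked by the methylene carbon and the nitrogen. C6-C8 forms between these ends, and at the saddle point the reacting atoms form a ring of four atoms. C5-C8 drops to a single bond, C6-N2 drops to a single bond, and C5-N2 rises to a double bond. The product `O[C:5]1=[N:2][CH:6]2NC[CH:8]21` holds two four-membered rings that share the new bond C6-C8. C6 and C8 are now ring-fusion carbons, each bearing one hydrogen, and C5 holds its hydroxy group beside the new double bond to N2. Gas phase, electronic energies, barriers from the minimum at the reactant end of the path; the geometries come from B3LYP-D3(BJ)/def2-SVP. -4.1 kcal/mol: by so much this step's barrier moves from B3LYP-D3(BJ)/def2-SVP, 64.4 kcal/mol, to ωB97M-V/def2-TZVP, 60.3 kcal/mol. For that change the class's median is -0.8 kcal/mol over 289 steps computed alike; eight of ten lie between -3.4 kcal/mol and +0.7 kcal/mol; this step lies under the lower end of that span. A median move of -0.8 kcal/mol is less than the scatter around it: the allowance counts for more than the median; for a next step of this class computed alike, add the class's median to its barrier at B3LYP-D3(BJ)/def2-SVP and allow 2.6 kcal/mol either way for the barrier at ωB97M-V/def2-TZVP: in the class itself that held for eight of ten or more of the steps. This step's own barriers, 64.4 kcal/mol at B3LYP-D3(BJ)/def2-SVP and 60.3 kcal/mol at ωB97M-V/def2-TZVP, differ by 4.1 kcal/mol; with the median added the sum reads 63.6 kcal/mol and misses by 3.3 kcal/mol: outside the allowance. This step is itself among the 289 steps counted.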